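The forecaster had the drawn structures and the list of bonds that change, and it had none of the computed numbers. The step as drawn is `C1CC1[NH2+:7][BH3-:8].C[C:2](CCC#N)=[O:9]>>C1CC1[NH:7][BH2:8].C[C@@H:2](CCC#N)[OH:9]`.

The step drawn here, read from left to right, is a transfer of two hydrogens from an amine borane to a carbonyl group.

Partner A is `[BH3-:8][NH2+:7]C1CC1`, which bears H7, H8, N7 and B8, and partner B is `C[C:2](=[O:9])CCC#N`, which bears C2 and O9.

What can be read off these structures? In partner A, N7 carries the cyclopropyl ring and H7, and it is bonded to B8, which carries H8. In partner B, C2 is the carbonyl carbon of a ketone, bonded to O9, with a methyl group on one side and a chain ending in a cyano group on the other. H7 has to pass from N7 to O9, and H8 has to pass from B8 to C2.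

What should such a step cost? The forecaster reasoned that the cyano group was too remote to activate the carbonyl much, and that C2 would behave like the carbon of an ordinary dialkyl ketone. It reasoned that the cyclopropyl group would make the nitrogen-hydrogen bond a slightly better proton donor. It also thought that the same group would make the boron hydrogens somewhat less hydridic, and that the two effects would roughly cancel. The forecaster concluded that neither side would make this barrier unusual.

What should the saddle point look like? The boron-hydrogen bond should be stretched well beyond its resting length, and the new carbon-hydrogen bond should still be somewhat long. The migrating hydrogen would then sit a little nearer boron than carbon. The forecaster judged that the transition state would be balanced and central.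

How far apart do the two sides lie in energy? What follows is electronic energy at ωB97M-V/def2-TZVP on geometries from B3LYP-D3(BJ)/def2-SVP in the gas phase, with each barrier counted from the separated molecules, wherever nothing else is named. The two sides are separated by a reaction energy of -19.8 kcal/mol at ωB97M-V/def2-TZVP//B3LYP-D3(BJ)/def2-SVP in the gas phase, in electronic energy, between the separate, relaxed molecules of the two sides.

How high is the pass between them? The calculation places there a 6.3 kcal/mol barrier at ωB97M-V/def2-TZVP//B3LYP-D3(BJ)/def2-SVP in the gas phase, in electronic energy, above the separated molecules. The blind forecast of 26.0 kcal/mol for the barrier in electronic energy above the separated molecules at ωB97M-V/def2-TZVP//B3LYP-D3(BJ)/def2-SVP in the gas phase was 19.7 kcal/mol too high.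

What is spent on reshaping the molecules, and what comes back? The electronic distortion energy of partner A at B3LYP-D3(BJ)/def2-SVP in the gas phase, 21.7 kcal/mol, is larger than that of partner B, 19.2 kcal/mol. Against this stands an electronic interaction energy of -41.5 kcal/mol between the two distorted partners at the transition state at B3LYP-D3(BJ)/def2-SVP in the gas phase.

What kind of point is this, and how does the path run through it? The optimised structure has a single imaginary frequency of 649i cm-1. Along the path the bonds change in one stage.

How long is the bond that H8 leaves? The path begins with B8-H8 measuring 1.23 Å at the reactant end of the path. The saddle point has B8-H8 measuring 1.39 Å at the transition state. The forecast of 1.38 Å for B8-H8 was 0.01 Å too short, which counts as a hit.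

And the bond that H8 enters? The path ends with H8-C2 measuring 1.11 Å at the product end of the path. The saddle point has H8-C2 measuring 1.36 Å at the transition state. The forecast of 1.45 Å for H8-C2 was 0.09 Å too long, which counts as a hit.

Where does H7 stand at that moment? The computed structure places it with H7-N7 measuring 1.14 Å and H7-O9 measuring 1.38 Å.

How far has each bond come? The bond orders are of Wiberg's kind, in the IAO basis and the charges are IAO charges, at B3LYP-D3(BJ)/def2-SVP. Around H8 the saddle point shows B8-H8 with a bond order of 0.48 at the transition state and H8-C2 with a bond order of 0.45. Around H7 it shows H7-N7 with a bond order of 0.60 and H7-O9 with a bond order of 0.29. Beside these stand C2-O9 with a bond order of 1.33 and B8-N7 with a bond order of 0.91. In terms of the way covered, B8-H8 has covered 51% of the way to its product bond order, and H8-C2 has covered 48% of the way to its product bond order. For the other hydrogen, H7-N7 has covered 30% of the way to its product bond order, and H7-O9 has covered 31% of the way to its product bond order. On average the four forming and breaking bonds stand at 40% of their change in bond order. The blind forecast that the transition state would be central does not hold: the saddle point is early.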